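I start with the drawings. The hydrogen member is `C/[C:2](N)=[CH:4]\[CH:9]=[CH:1]/N>>C[C@:2]1(N)[C@@H:1](N)[CH:9]=[CH:4]1`. The amino member is `C/[C:2](N)=[C:4](N)\[CH:9]=[CH:1]/N>>C[C:2]1(N)[CH:1](N)[CH:9]=[C:4]1N`. In both, C2 carries a methyl group and an amino group, and C1 carries an amino group. C2-C1 forms, and a ring of four atoms closes. The one change sits on C4: a hydrogen in one member, an amino group in the other. C4 is bonded to C2. It stands next to an atom that gains a bond, and it gains no new bond itself.

What would one expect from the structures alone? The forecaster reasoned that a group on C4 could act only through conjugation and through the space it takes up. It thought that the added amino group would push electron density into the four-carbon chain, and that this density should steady the cyclic transition state relative to the open chain. The forecaster judged that this effect should be small. It also reasoned that amino groups on neighbouring carbons would press on each other in the open chain, and that ring closure should relieve part of that. Both arguments, to the forecaster, should point toward an easier closure for the amino member.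

Now I need energies, and I fix the convention once: the level is ωB97M-V/def2-TZVP//B3LYP-D3(BJ)/def2-SVP in the gas phase and the energies are given in electronic energy, unless something else is named; a barrier is counted from the minimum at the reactant end of the path. On the two barriers, the blind forecast that the amino member would have the lower barrier holds: the barrier in electronic energy above the minimum at the reactant end of the path at ωB97M-V/def2-TZVP//B3LYP-D3(BJ)/def2-SVP in the gas phase for the hydrogen member, 49.3 kcal/mol, is higher than that for the amino member, 44.5 kcal/mol. Going from one member to the other, the calculation gives that the barrier in electronic energy above the minimum at the reactant end of the path at ωB97M-V/def2-TZVP//B3LYP-D3(BJ)/def2-SVP in the gas phase of the amino member lies 4.8 kcal/mol below that of the hydrogen member. On the size of that gap, the blind forecast of 2.0 kcal/mol for the gap by which the amino member would lie below the other, both barriers taken in electronic energy above the minimum at the reactant end of the path at ωB97M-V/def2-TZVP//B3LYP-D3(BJ)/def2-SVP in the gas phase, came out 2.8 kcal/mol too small.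

Next I look at each transition state. C2-C1 is the bond to ask about. The calculation shows C2-C1 measuring 2.21 Å at the transition state of the hydrogen member. Beside it stands C2-C1 measuring 2.24 Å at the transition state of the amino member. On the place along the path, the transition state is central in both members.

Where does each step end? By the calculation, the reaction energy in electronic energy between the minima at the two ends of the path at ωB97M-V/def2-TZVP//B3LYP-D3(BJ)/def2-SVP in the gas phase for the hydrogen member, 15.9 kcal/mol, is higher than that for the amino member, 9.4 kcal/mol.

Then I check the geometry's own level. For one member the calculation gives a 48.2 kcal/mol barrier in electronic energy above the minimum at the reactant end of the path at B3LYP-D3(BJ)/def2-SVP in the gas phase for the hydrogen member. For its partner it gives a 42.3 kcal/mol barrier in electronic energy above the minimum at the reactant end of the path at B3LYP-D3(BJ)/def2-SVP in the gas phase for the amino member.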